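Which bonds have to be made, and which broken, in `[CH:1]#[N+:2][NH-:3].CC[C:9]#[C:7]C(=O)OC>>CC[c:9]1[cH:1][n:2][nH:3][c:7]1C(=O)OC`? The step drawn here, read from left to right, is a 1,3-dipolar cycloaddition of a nitrile imine to an alkyne. You need two new bonds, C1-C9 and N3-C7. And which bonds break? None: each atom keeps every neighbour it has in the reactants. What differs in the old bonds is what is drawn between the atoms.

Start with the left-hand molecule, the nitrile imine `[CH:1]#[N+:2][NH-:3]`. It is a chain of three heavy atoms. C1 bears one hydrogen and is joined to N2 by a triple bond. N2 carries the formal positive charge and bears no hydrogen. N3 carries the formal negative charge and bears one hydrogen. N2-N3 is drawn as a single bond between those two charges.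

What about the right-hand molecule, the alkyne `CC[C:9]#[C:7]C(=O)OC`? C9 and C7 are the two carbons of its triple bond, and neither bears a hydrogen. C9 carries an ethyl group. C7 carries the methyl ester group, attached through the carbonyl carbon.

Which end of the chain meets which end of the triple bond? C1 meets C9, and N3 meets C7. At the saddle point the reacting atoms C1, N2, N3, C7 and C9 form a ring of five atoms.

What is new in `CC[c:9]1[cH:1][n:2][nH:3][c:7]1C(=O)OC`? It has a five-membered pyrazole ring of three carbons and two nitrogens, and the two formal charges are gone. C1 still bears its hydrogen, N3 still bears its hydrogen, C9 has the ethyl group and C7 has the ester group.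

Geometries from B3LYP-D3(BJ)/def2-SVP; on them electronic energies in the gas phase, barriers from the separated molecules. This step's barrier reads 8.3 kcal/mol at M06-2X/def2-TZVP and 7.2 kcal/mol at ωB97M-V/def2-TZVP, a move by -1.1 kcal/mol. Of its class 103 steps are computed alike: for them that move has a median of -1.5 kcal/mol, and eight of ten lie between -2.1 kcal/mol and -1.1 kcal/mol: this step lies at the upper edge of that span. A next step of this class computed alike: its barrier at M06-2X/def2-TZVP plus the class's median, give or take 0.6 kcal/mol, is what to expect at ωB97M-V/def2-TZVP: it held in eight of ten or more of these steps. Tried on this step: 6.8 kcal/mol expected, 7.2 kcal/mol found at ωB97M-V/def2-TZVP: off by 0.4 kcal/mol, inside the allowance.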